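`[CH:8]#[N+:5][CH2-:9].C[C:4](C)=[CH:3]C=O>>C[C:4]1(C)[CH:8]=[N:5][CH2:9][C@@H:3]1C=O`

`[CH:8]#[N+:5][CH2-:9].COC(=O)[CH:3]=[C:4](C)C>>COC(=O)[C@@H:3]1[CH2:9][N:5]=[CH:8][C:4]1(C)C`

The pair shown is made of two reactions of a single class: from left to right as drawn, a 1,3-dipolar cycloaddition of a nitrile ylide to an alkene each time.

One group separates the two reactions: C3 bears a formyl group in the formyl member and a methoxycarbonyl group in the methoxycarbonyl member. The left-hand side of each reaction holds two molecules. One is the same nitrile ylide in both members, a chain of the three atoms C8, N5 and C9, with a carbon-nitrogen triple bond, a positive formal charge on N5 and a negative formal charge on the methylene carbon C9. The other is an alkene whose double bond joins C3 and C4, with two methyl groups on C4. The right-hand side of each reaction is one molecule, a five-membered ring with one nitrogen atom. Two bonds form, C8-C4 and C9-C3. C4-C3 drops to a single bond. The carbon-nitrogen triple bond becomes a double bond, and the formal charges on N5 and C9 are gone. The changed group stands directly on C3 on both sides: on the left-hand side on a carbon of the alkene double bond, on the right-hand side on a ring carbon. C3 is one of the atoms whose bonds change.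

Structures are not part of the comparison: reactants and products are those of B3LYP-D3(BJ)/def2-SVP, and so are the harmonic frequencies; the level B3LYP-D3(BJ)/def2-SVP and the gas phase are common to the four reaction energies; a difference of 1.0 kcal/mol or less is too close to call; above that, the lower reaction energy is the more negative or less positive one; both reaction energies are defined alike: the difference between the separate, relaxed molecules of the two sides, with the left-hand side subtracted; each free energy is that of ideal gases at 1 atm and 298.15 K; a product that is one molecule has less free motion than the two reactants had, and only the free energy counts that loss of entropy. In electronic energy the formyl member shows a reaction energy of -63.0 kcal/mol, the methoxycarbonyl member one of -65.8 kcal/mol; the two differ by 2.8 kcal/mol, with the methoxycarbonyl member the lower. In free energy, -43.7 kcal/mol is computed as the reaction energy of the formyl member, -46.1 kcal/mol as that of the methoxycarbonyl member; the two differ by 2.4 kcal/mol, with the methoxycarbonyl member the lower. Subtracting the formyl member's reaction energy from the methoxycarbonyl member's gives the energy of a formal exchange: the methoxycarbonyl member's reaction forwards, the formyl member's backwards. From electronic energy to free energy, +19.3 kcal/mol is the shift of the formyl member's reaction energy and +19.7 kcal/mol that of the methoxycarbonyl member's; the difference was -2.8 kcal/mol and becomes -2.4 kcal/mol: a change of 0.4 kcal/mol. For 149 pairs from 176 reactions of the class, 0.6 kcal/mol is the median size of a difference's change, 19.3 kcal/mol that of a reaction energy's shift; in eight pairs out of ten the change is 1.0 kcal/mol or less; 115 pairs can be ranked in electronic energy, and in free energy the ranking is unchanged in 103, reversed in none and lost, as too close, in 12; this pair was itself counted. If a further pair from the class is to be judged, the difference in electronic energy is kept as the estimate in free energy, with 1.0 kcal/mol either way covering eight cases out of ten; the lower member stays the lower in 103 of 115 pairs that can be ranked; for a single reaction energy the median shift is 19.3 kcal/mol, two times the difference's 0.6 kcal/mol or more; agreement between the two settings is counted; the accuracy of the harmonic treatment is a separate matter. For this pair the rule is off by 0.4 kcal/mol, a miss within the 1.0 kcal/mol that covers eight pairs in ten; the ranking is the same both times: the methoxycarbonyl member lies lower in electronic energy and in free energy.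

How often such an estimate holds was counted on some computed cases of the class; for further cases it may hold less often.

On the same geometries the more reliable ωB97M-V/def2-TZVP gives electronic reaction energies of -71.5 kcal/mol for the formyl member and -73.3 kcal/mol for the methoxycarbonyl member.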